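`COC(=O)[C:3]1=[CH:8]C[CH:6]=[CH:7]1.FC(F)[CH:9]=[O:5]`

One group changes between these two reactions: the substituent on C3 of the five-membered ring. The diene carries a methoxycarbonyl group in one member, `COC(=O)C1=CCC=C1`, and a methyl group in the other, `CC1=CCC=C1`. Nothing else differs, and the partner in both is the aldehyde `O=CC(F)F`. With the reacting atoms numbered, the methoxycarbonyl reaction is drawn as `COC(=O)[C:3]1=[CH:8]C[CH:6]=[CH:7]1.FC(F)[CH:9]=[O:5]>>COC(=O)[C:3]1=[CH:7][C@H:6]2C[C@@H:8]1[C@@H:9](C(F)F)[O:5]2`.

Reading the drawing, two bonds form. The diene end C8 picks up the aldehyde carbon as C8-C9 forms, and the other diene end, C6, picks up the aldehyde oxygen as C6-O5 forms. The aldehyde's C9-O5 drops to a single bond. Inside the ring, C8-C3 and C7-C6 drop to single bonds, and C3-C7 rises to a double bond.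

The varied group stands on C3, an inner carbon of the diene. C3 takes on no new partner itself, but it is bonded directly to C8, a diene end that gains a bond. C7 stands between C3 and C6. Anyone planning to make these products has plain questions. How high is the barrier with each group? How far has each new bond come at the transition state? Where does each reaction end up?

For the energies, the setting, unless another is named: electronic energy, ωB97M-V/def2-TZVP//B3LYP-D3(BJ)/def2-SVP, the gas phase, with a barrier measured from the separated molecules. Now the barrier. In the calculation, from the methyl member to the methoxycarbonyl member the barrier in electronic energy above the separated molecules at ωB97M-V/def2-TZVP//B3LYP-D3(BJ)/def2-SVP in the gas phase goes up by 3.4 kcal/mol, from 11.2 kcal/mol to 14.6 kcal/mol.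

Next come the transition states, each member on its own. The bond orders are of Wiberg's kind, in the IAO basis, at B3LYP-D3(BJ)/def2-SVP. At each one the reacting atoms form a ring of six atoms, and the shape is endo. On the position along the path, the transition state is central in both members.

The group sits beside C8, and the new bond at that carbon is C8-C9. The bond to set against it is C6-O5, at the other diene end. Which of the two has come further in each member? At the transition state of the methoxycarbonyl member, C6-O5 is less advanced than C8-C9, and at the transition state of the methyl member, C8-C9 is further along than C6-O5.

And how do the two members compare in the progress of these bonds, and in how evenly they change? The two members are about the same in the mean share of their change in bond order that the two forming bonds have made, the share of its change in bond order that C8-C9 has made, the share of its change in bond order that C6-O5 has made and the synchronicity, all at the transition state.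

Where does the step end? The reaction energy in electronic energy between the separate, relaxed molecules of the two sides at ωB97M-V/def2-TZVP//B3LYP-D3(BJ)/def2-SVP in the gas phase for the methoxycarbonyl member, -18.6 kcal/mol, is higher than that for the methyl member, -20.4 kcal/mol.

One last look at the pair of barriers, from the calculation that produced the geometries: the barrier in electronic energy above the separated molecules at B3LYP-D3(BJ)/def2-SVP in the gas phase for the methyl member, 6.5 kcal/mol, is lower than that for the methoxycarbonyl member, 9.5 kcal/mol.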